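The bonds to be made and broken are named by the drawing `C[N+:9](C)([O-:8])[CH2:4]/[CH:5]=[CH:2]/c1ccncc1>>C[N:9](C)[O:8][C@H:2](c1ccncc1)[CH:5]=[CH2:4]`: C2-O8 forms and C4-N9 breaks.

As drawn, from left to right, this step is a [2,3]-Meisenheimer rearrangement of an allylic amine oxide.

What is the molecule on the left? It is neutral overall and carries two formal charges: plus on N9 and minus on O8, which is bonded to N9. Two methyl groups sit on N9, and its remaining bond runs to C4, a methylene carbon. C4 is joined to C5, and C5 is double-bonded to C2. C2 bears one hydrogen and a pyridine ring, attached through the ring carbon opposite the ring nitrogen.

What is the molecule on the right? It carries no formal charges. O8 links N9 to C2, and N9 has three bonds. C2 is a stereocentre with four different partners: hydrogen, the pyridine ring, O8 and C5.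

What becomes of the three-carbon chain? C5-C4 rises to a double bond, and C2-C5 drops to a single bond. C4 is now the methylene end of a vinyl group on C2.

The geometries come from B3LYP-D3(BJ)/def2-SVP and stay the same at both levels; reaction energies are differences between the reactant and the product, each at its lowest located minimum; all energies are electronic energies in the gas phase.

This step's reaction energy reads -12.8 kcal/mol at B3LYP-D3(BJ)/def2-SVP and -8.8 kcal/mol at B3LYP-D3(BJ)/def2-TZVP: a shift of +4.0 kcal/mol.

Within the class, over 33 counted steps, the median shift is +3.7 kcal/mol, with eight of ten between +2.6 kcal/mol and +4.3 kcal/mol; among those counted, this step lies inside that span.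

For a further step in this class, the reaction energy at B3LYP-D3(BJ)/def2-TZVP is estimated as the one at B3LYP-D3(BJ)/def2-SVP plus 3.7 kcal/mol, give or take 1.1 kcal/mol, as far as that span reaches from the median; it is the shift's spread that the margin measures: how near either level comes to the true value is another matter.

For this step the rule yields -12.8 kcal/mol plus 3.7 kcal/mol, that is -9.1 kcal/mol; the value computed at B3LYP-D3(BJ)/def2-TZVP is -8.8 kcal/mol; the difference, 0.3 kcal/mol, is inside the margin.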